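`CCOC[C:5]([CH2:7]OCC)=[O+:8][O-:6]`

Two ethoxymethyl groups sit on C5 in the reaction as drawn, `CCOC[C:5]([CH2:7]OCC)=[O+:8][O-:6]>>CCOC/[C:5](=[CH:7]/OCC)[O:8][OH:6]`. As drawn, from left to right, this step is a 1,4-shift of a hydrogen from the syn alkyl group of a carbonyl oxide to its end oxygen. The reactant is a carbonyl oxide: C5 has a double bond to O8, which bears the formal positive charge, and O8 is joined to the end oxygen O6, which bears the formal negative charge. C5 has no hydrogen of its own, and its three neighbours are O8, C7 and the methylene carbon of the second ethoxymethyl group. C7 is the methylene carbon of the first of these groups: it bears the ethoxy oxygen and two hydrogens, one of them H7. The H7-C7 bond breaks and the H7-O6 bond forms. C7-C5 rises to a double bond, and C5-O8 drops to a single bond. The product, `CCO/[CH:7]=[C:5](/COCC)[O:8][OH:6]`, is an uncharged enol ether with a hydroperoxide group on C5, and C7 now bears one hydrogen and the ethoxy group. The geometries come from B3LYP-D3(BJ)/def2-SVP; the barriers, electronic energies in the gas phase, count from the reactant at its lowest located minimum. At M06-2X/def2-TZVP this step's barrier is 27.1 kcal/mol, at ωB97M-V/def2-TZVP 26.0 kcal/mol: a move by -1.1 kcal/mol. Eight of ten of the 63 steps of its class computed alike show a move between -1.2 kcal/mol and -0.7 kcal/mol, with a median of -1.0 kcal/mol: this step lies inside that span. The barrier at ωB97M-V/def2-TZVP of a next step computed alike is estimated by its barrier at M06-2X/def2-TZVP with the class's median added, give or take 0.3 kcal/mol: among the steps counted the allowance covered eight of ten or more. Before anything is added, this step's two barriers stand 1.1 kcal/mol apart; after the median is added the sum, 26.1 kcal/mol, stands 0.1 kcal/mol away, within the allowance. This step belongs to the 63 steps counted.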